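The step `CS[C:6](=[S:1])[O:9][CH2:3][CH2:7]OC(C)=O>>CS[C:6]([SH:1])=[O:9].CC(=O)O[CH:7]=[CH2:3]` changes its bonds in a ring of six atoms, running S1, C6, O9, C3, C7, H7 and back to S1. As drawn, from left to right, this step is a Chugaev elimination. On the left stands one molecule, `CS[C:6](=[S:1])[O:9][CH2:3][CH2:7]OC(C)=O`, a dithiocarbonate ester of a two-carbon chain. In it, O9 links the chain end C3 to C6, and C6 bears S1 as a thiocarbonyl sulfur as well as a methylsulfanyl group. The other chain carbon, C7, carries H7 and an acetate group, attached through the acetate's single-bonded oxygen. On the right stand two molecules. The first, `CS[C:6](=[O:9])[SH:1]`, has a carbonyl oxygen O9 and a thiol group on C6. The second, `[CH2:3]=[CH:7]OC(C)=O`, is vinyl acetate, in which C7 is the carbon bearing the acetate group and C3 is an unsubstituted methylene end. New on the product side is the H7-S1 bond, between the former thiocarbonyl sulfur and the hydrogen taken from C7. Gone are H7-C7 and C3-O9, the second of these being the link between the two product molecules. In the same step, C7-C3 rises to a double bond, O9-C6 rises to a double bond, and C6-S1 drops to a single bond. Throughout this class one molecule becomes two; both reaction energies are taken between the separate, relaxed molecules of the two sides, the reactant side's energy being taken off the product side's; geometries, harmonic frequencies and energies are all computed at B3LYP-D3(BJ)/def2-SVP in the gas phase. The electronic reaction energy of this step, 13.7 kcal/mol, becomes 8.2 kcal/mol with zero-point energy: the correction amounts to -5.5 kcal/mol. The correction is a change in zero-point energy, the energy that every vibration keeps even at absolute zero: one molecule ends as two, so some vibrations have turned into free motion, and the product side holds less zero-point energy. Class aside, over 8,144 computed steps in which one molecule becomes two, none larger than 24 non-hydrogen atoms, the middle one of the corrections is -3.8 kcal/mol; four in five stay between -5.0 kcal/mol and -2.4 kcal/mol; for any such step of a class not counted here: take 3.8 kcal/mol off its electronic reaction energy; margin 1.4 kcal/mol. Set apart as this class, 152 counted steps show a median correction of -5.0 kcal/mol, with -5.5 kcal/mol to -4.5 kcal/mol for four in five; the step told here stands at the lower end of that range. Knowing the class sharpens the estimate: take 5.0 kcal/mol off the electronic reaction energy of a further step to reach the one with zero-point energy, margin 0.5 kcal/mol, as far as that range reaches from the median; the two margins come from how far the corrections scatter; the error of the level itself is in neither. Here the rule by the count of molecules yields 9.9 kcal/mol and the calculation 8.2 kcal/mol: a gap of 1.7 kcal/mol, outside that rule's margin of 1.4 kcal/mol. The class's rule on this step: 13.7 kcal/mol less 5.0 kcal/mol gives 8.7 kcal/mol, 0.5 kcal/mol from the computed 8.2 kcal/mol, inside the class's margin of 0.5 kcal/mol; the nearer estimate is the class's.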